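What exactly do people mean by "the barrier" of the step `C1CC1[C@H:9]1[CH:6]=[N:5][CH2:2]1>>C1CC1/[CH:9]=[CH:6]\[N:5]=[CH2:2]`, when several numbers can be quoted for it?

C9-C2 is the one bond that breaks. C9-C6 rises to a double bond, N5-C2 rises to a double bond, and C6-N5 drops to a single bond. The reactant is a four-membered ring carrying a cyclopropyl group. That group stands on C9 and keeps all its own bonds in the drawing. The four-membered ring is gone in the product, `C=N/C=C\C1CC1`, an open chain with the cyclopropyl group at one end and a methylene end at the other. The step drawn here, read from left to right, is a four-electron ring opening of a 1-azetine.

Your question now splits into three. How high does the saddle point stand? In which kind of energy is that height given? From which point is it counted?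

We need a convention to begin with. The level is ωB97M-V/def2-TZVP//B3LYP-D3(BJ)/def2-SVP in the gas phase and the energies are given in electronic energy, unless something else is named; a barrier is counted from the reactant at its lowest located minimum. Taken that way, the step has a barrier in electronic energy above the reactant at its lowest located minimum at ωB97M-V/def2-TZVP//B3LYP-D3(BJ)/def2-SVP in the gas phase that comes to 40.9 kcal/mol.

Now we walk from one kind of energy to the next, and every number on this walk belongs to the same saddle point. Zero-point energy is the first addition, and the step then shows a barrier in electronic energy with zero-point energy above the reactant at its lowest located minimum at ωB97M-V/def2-TZVP//B3LYP-D3(BJ)/def2-SVP in the gas phase that comes to 39.1 kcal/mol. Seen as a shift, going from electronic energy to electronic energy with zero-point energy at B3LYP-D3(BJ)/def2-SVP in the gas phase lowers the barrier, counted from the reactant at its lowest located minimum, by 1.8 kcal/mol. Enthalpy is the next kind, and here the calculation has a barrier in enthalpy above the reactant at its lowest located minimum at ωB97M-V/def2-TZVP//B3LYP-D3(BJ)/def2-SVP in the gas phase that comes to 39.1 kcal/mol. Free energy comes after that, with a barrier in free energy (harmonic, 1 atm) above the reactant at its lowest located minimum at ωB97M-V/def2-TZVP//B3LYP-D3(BJ)/def2-SVP in the gas phase that comes to 39.2 kcal/mol. The low modes can be handled in another way, and the step then has a barrier in free energy (low modes after Grimme, 1 atm) above the reactant at its lowest located minimum at ωB97M-V/def2-TZVP//B3LYP-D3(BJ)/def2-SVP in the gas phase that comes to 39.2 kcal/mol.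

The standard state is the reference concentration to which a free energy is referred, given as a pressure for a gas and as a molarity for a dissolved species. Switching the harmonic free energy to the other standard state brings us to a barrier in free energy (harmonic, 1 M) above the reactant at its lowest located minimum at ωB97M-V/def2-TZVP//B3LYP-D3(BJ)/def2-SVP in the gas phase that comes to 39.2 kcal/mol. The same switch with the other treatment of the low modes brings us to a barrier in free energy (low modes after Grimme, 1 M) above the reactant at its lowest located minimum at ωB97M-V/def2-TZVP//B3LYP-D3(BJ)/def2-SVP in the gas phase that comes to 39.2 kcal/mol.

Then there is the starting point of the count. The step begins from one molecule, so the question of separated partners falls away. The minimum at the reactant end of the path is a starting point of its own, and the count from it gives a barrier in electronic energy above the minimum at the reactant end of the path at ωB97M-V/def2-TZVP//B3LYP-D3(BJ)/def2-SVP in the gas phase that comes to 40.9 kcal/mol.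

Finally, where does the step lead? It ends at the open chain. The step has a -7.5 kcal/mol reaction energy in electronic energy between the minima at the two ends of the path at B3LYP-D3(BJ)/def2-SVP in the gas phase. The path has a -2.7 kcal/mol reaction energy in electronic energy between the minima at the two ends of the path at ωB97M-V/def2-TZVP//B3LYP-D3(BJ)/def2-SVP in the gas phase.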